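`N/[N:7]=[C:4](/O)[C:9](=O)[O:2]N`

Two bonds carry this step. O2-N7 forms and C9-O2 breaks. In the starting material `N/[N:7]=[C:4](/O)[C:9](=O)[O:2]N`, O2 is the ester-type oxygen that links the carbonyl carbon C9 to an amino group. N7 is the imine-type nitrogen, double-bonded to C4 and bearing an amino group of its own. C4 also holds a hydroxyl group and is joined to C9. The oxygen therefore moves, amino group and all, from C9 across to N7, two atoms along the chain.

What is left behind can be read from the product `N[N:7]([O:2]N)[C:4](O)=[C:9]=O`. C4-N7 drops to a single bond. C9-C4 rises to a double bond. C9 keeps its carbonyl oxygen, so it now carries two double bonds in a row, and N7 ends with three single bonds: to C4, to its amino group and to O2.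

At the saddle point the reacting atoms O2, N7, C4 and C9 form a ring of four atoms. The saddle point and the minima on both sides of it were optimised at B3LYP-D3(BJ)/def2-SVP in the gas phase; every other level named below is a single point on those geometries.

How high is the climb through this four-membered ring? How much does the answer move when the level of theory changes? And where does the product end of the path lie?

A convention comes before any energy: unless something else is named, an energy here is an electronic energy at B3LYP-D3(BJ)/def2-SVP in the gas phase, and a barrier is counted from the minimum at the reactant end of the path.

For the climb, with the saddle point and the minima on both sides kept as optimised at B3LYP-D3(BJ)/def2-SVP, the barrier in electronic energy above the minimum at the reactant end of the path in the gas phase comes to 68.4 kcal/mol at B3LYP/def2-SVP, 74.2 kcal/mol at M06-2X/def2-TZVP and 68.1 kcal/mol at B3LYP-D3(BJ)/def2-SVP.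

Now the reaction energies, in the same order of levels. The calculation gives a reaction energy of 65.9 kcal/mol in electronic energy between the minima at the two ends of the path at B3LYP/def2-SVP//B3LYP-D3(BJ)/def2-SVP in the gas phase. Next comes a reaction energy of 62.5 kcal/mol in electronic energy between the minima at the two ends of the path at M06-2X/def2-TZVP//B3LYP-D3(BJ)/def2-SVP in the gas phase. Then the calculation gives a reaction energy of 65.8 kcal/mol in electronic energy between the minima at the two ends of the path at B3LYP-D3(BJ)/def2-SVP in the gas phase.

Then the shifts of the barrier. For the dispersion term alone, at B3LYP-D3(BJ)/def2-SVP, in electronic energy, the D3(BJ) dispersion term moves the barrier, counted from the minimum at the reactant end of the path, by 0.4 kcal/mol, which counts as about the same. As for the change of functional and basis set, going from B3LYP-D3(BJ)/def2-SVP to M06-2X/def2-TZVP//B3LYP-D3(BJ)/def2-SVP, in electronic energy in the gas phase, raises the barrier, counted from the minimum at the reactant end of the path, by 6.1 kcal/mol.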